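`CC(C)(C)c1ccc(-[c:8]2[n:9][s:1][c:5](=O)[o:6]2)o1`

The reactant joins two five-membered rings by a single bond. One of them is a furan ring, and it carries a tert-butyl group. In the other ring, C8 bears the furan ring and is bonded to N9 and O6, while C5 bears a carbonyl oxygen and is bonded to S1 and O6. S1 is also bonded to N9. The step as drawn is `CC(C)(C)c1ccc(-[c:8]2[n:9][s:1][c:5](=O)[o:6]2)o1>>CC(C)(C)c1ccc([C:8]#[N+:9][S-:1])o1.O=[C:5]=[O:6]`. As drawn, from left to right, this step is a loss of carbon dioxide from a 1,3,4-oxathiazol-2-one to a nitrile sulfide. Two bonds break, C8-O6 and S1-C5.

The forecaster reasoned that no new bond would form between the fragments, so the barrier would be paid in bond cleavage. It guessed a definite figure for that barrier. It thought that the furan ring on C8 should lower the barrier slightly by conjugation with the triple-bond character growing at C8 and N9. The tert-butyl group should add mild donation. The forecaster reasoned that the carbonyl on C5 would polarize the ring and make C8-O6 the natural first point of weakness. Loosening that bond should let triple-bond character build while sulfur stayed on C5 a little longer; S1-C5 should then give way as carbon dioxide straightened. The forecaster concluded that the path would run in one stage with no intermediate and with C8-O6 clearly in the lead. The forecaster expected a central transition state, since both bonds would be partly stretched and the products would release no great energy.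

Now to the calculation. What follows is electronic energy at B3LYP-D3(BJ)/def2-SVP in the gas phase wherever nothing else is named, with each barrier counted from the minimum at the reactant end of the path. By bond order is meant the Wiberg bond order in the IAO basis, by charge the IAO charge.

Where do C8-O6 and S1-C5 stand on the climb? 25% into the stretch of the path in which the bonds change, the electronic energy at B3LYP-D3(BJ)/def2-SVP in the gas phase stands at 27.0 kcal/mol above the minimum at the reactant end of the path; C8-O6 is 1.76 Å long (bond order 0.62), S1-C5 is 1.99 Å long (0.79).

Where along the path does the transition state lie? The transition state comes at 47% of the stretch of the path in which the bonds change. The blind forecast that the transition state would be central does not hold: judged by how far the bond changes have come, the transition state is late.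

How high is the transition state? The calculation gives a 42.1 kcal/mol barrier in electronic energy above the minimum at the reactant end of the path at ωB97M-V/def2-TZVP//B3LYP-D3(BJ)/def2-SVP in the gas phase. The path itself carries a 34.7 kcal/mol barrier in electronic energy above the minimum at the reactant end of the path at B3LYP-D3(BJ)/def2-SVP in the gas phase. The blind forecast of 30.0 kcal/mol for the barrier in electronic energy above the minimum at the reactant end of the path at B3LYP-D3(BJ)/def2-SVP in the gas phase lies 4.7 kcal/mol under the calculated value.

Do the two bonds change together, or one after the other? At the transition state, C8-O6 is further along than S1-C5. C8-O6 is half changed at 32% of the stretch of the path in which the bonds change, and S1-C5 is half changed at 50% of that stretch. On the sequence of the two bonds, the blind forecast that C8-O6 would change before S1-C5 along the path holds: along the path S1-C5 lags behind C8-O6. The forecast that the path would run in one stage holds: along the path the bonds change in one stage.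

Beyond the transition state, the atoms to look at are again C8 and O6, and S1 and C5. 100% into the stretch of the path in which the bonds change, the electronic energy at B3LYP-D3(BJ)/def2-SVP in the gas phase stands at 18.9 kcal/mol above the minimum at the reactant end of the path; C8-O6 is 2.51 Å long (bond order 0.02), S1-C5 is 2.69 Å long (0.10). The point at 100% of that stretch is not the path's end: its energy stands 11.2 kcal/mol above the minimum at the product end of the path. The calculation finds a reaction energy in electronic energy between the minima at the two ends of the path at B3LYP-D3(BJ)/def2-SVP in the gas phase that comes to 7.7 kcal/mol. B3LYP-D3(BJ)/def2-SVP puts this step's reaction energy too low: on the same geometries ωB97M-V/def2-TZVP gives +17.6 kcal/mol.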